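At the reactant end of the path stand two separate molecules, each with its bonds as drawn on the left of the arrow. The reaction is `COC(=O)C[N+:9](=[CH2:1])[O-:6].COC[CH:2]=[CH2:3]>>COC[C@@H:2]1[O:6][N:9](CC(=O)OC)[CH2:1][CH2:3]1`. The step drawn here, read from left to right, is a 1,3-dipolar cycloaddition of a nitrone to an alkene.

In the first molecule, C1 is a methylene end joined by a double bond to N9, which carries the formal positive charge. O6, bonded to the same nitrogen, carries the formal negative charge. The third substituent on N9 is a methylene group bearing the methyl ester, and this side chain stays on N9 on both sides of the arrow. In the second molecule, C2 and C3 share a double bond: C3 is the terminal methylene end, and C2 carries the methoxymethyl group. Comparing the two sides of the arrow, C1-C3 forms and O6-C2 forms, which closes a five-membered ring made up of O6, N9, C1, C3 and C2. C1-N9 drops to a single bond, and C3-C2 drops to a single bond. The formal charges on N9 and O6 are absent from the right-hand side, where N9 is a neutral ring nitrogen. The transition state of this path is endo with respect to the methoxymethyl group, and its reacting atoms form a ring of five atoms.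

Two conventions apply to the path. What follows is electronic energy at B3LYP-D3(BJ)/def2-SVP in the gas phase, with each barrier counted from the complex of the two partners, wherever nothing else is named. The bond orders are of Wiberg's kind, in the IAO basis.

Where does the transition state lie? The transition state lies at 47% of the stretch of the path in which the bonds change. The atom pairs to look at there are C1 with C3 and O6 with C2: the point at 47% of the stretch of the path in which the bonds change has an electronic energy at B3LYP-D3(BJ)/def2-SVP in the gas phase of 11.6 kcal/mol above the complex of the two partners, with 2.16 Å for C1-C3 (bond order 0.40), 2.19 Å for O6-C2 (0.31). How high is the barrier at this saddle point? The calculation gives an 11.6 kcal/mol barrier above the complex of the two partners, in electronic energy at B3LYP-D3(BJ)/def2-SVP in the gas phase. The same saddle point carries a 15.3 kcal/mol barrier above the complex of the two partners, in electronic energy at ωB97M-V/def2-TZVP//B3LYP-D3(BJ)/def2-SVP in the gas phase. How far have the two forming bonds come there? At the transition state the two forming bonds stand, on average, at 37% of their change in bond order; under 40% counts as early and over 60% as late, so it is early; the per cent of the stretch measures something else, the place on the way. The path has a single stage.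

C1-C3 and O6-C2 remain the bonds to look at on the other side of the saddle point: the point at 99% of the stretch of the path in which the bonds change has an electronic energy at B3LYP-D3(BJ)/def2-SVP in the gas phase of 22.2 kcal/mol below the complex of the two partners, with 1.58 Å for C1-C3 (bond order 0.96), 1.60 Å for O6-C2 (0.85). The path goes on beyond the point at 99% of that stretch: the energy there is still 6.0 kcal/mol above the minimum at the product end of the path. The step has a reaction energy of -28.2 kcal/mol between the minima at the two ends of the path, in electronic energy at B3LYP-D3(BJ)/def2-SVP in the gas phase.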